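`O=[N+]([O-])c1cccc([C@@H:4]2[CH2:2][CH:5]=[N:3]2)c1`

C2-C4 is the bond that has to break in `O=[N+]([O-])c1cccc([C@@H:4]2[CH2:2][CH:5]=[N:3]2)c1>>O=[N+]([O-])c1cccc(/[CH:4]=[N:3]/[CH:5]=[CH2:2])c1`, and it is the one bond lost outright. Three other bonds change their order on the way across: C2-C5 rises to a double bond, N3-C4 rises to a double bond, and C5-N3 drops to a single bond. The starting material is a four-membered ring of three carbons and one nitrogen, with one carbon-nitrogen double bond in the ring and a nitrophenyl group on a ring carbon. The product is an open chain: an imine whose nitrogen carries a vinyl group and whose carbon carries the same nitrophenyl group. As drawn, from left to right, this step is a four-electron ring opening of a 1-azetine.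

Take the ring atom by atom. C4 bears the nitrophenyl group and one hydrogen, is bonded to C2 and N3, and is a stereocentre as drawn. C2 is a plain methylene joined to C4 and C5, with nothing on it but its two hydrogens. C5 carries one hydrogen and is double-bonded to N3. N3 has no substituent at all, with C5 and C4 as its two neighbours. The benzene ring is thus the one group attached directly to a reacting atom, and it sits on C4. The nitro group stands meta to that point of attachment, on the benzene ring and on none of the reacting atoms. Drawn with its formal charges on nitrogen and oxygen, it is the same on both sides of the arrow, and so is the benzene ring.

Now the same atoms in the product. C2 is the terminal methylene of the vinyl group, and C5 is the vinyl carbon that holds one hydrogen and is tied to N3. C4 keeps its hydrogen and its nitrophenyl group and is now the imine carbon. It is no longer a stereocentre, and the double bond between C4 and N3 is drawn trans, with the nitrophenyl group and the vinyl group on opposite sides. From the aryl end the chain reads C4, N3, C5, C2. Each of these four atoms carries the same hydrogens in the product as in the starting material. One molecule goes in and one comes out, with nothing lost and nothing added.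

How far a bond has come means the share that it has made of its change in Wiberg bond order between the path's two ends; energies are electronic, at B3LYP-D3(BJ)/def2-SVP, in the gas phase, counted from the minimum at the reactant end of the path. The step has a barrier of 26.7 kcal/mol and a reaction energy of -12.6 kcal/mol. The saddle point in numbers: C2-C4 2.10 Å (bond order 0.57). 44%: so far the breaking bond has come at the saddle point; over 284 steps of the class, computed alike, the median is 46%, and the middle eight tenths run from 44% to 50%: this step lies at the lower edge of that span, within a point of its end. Up to a reaction energy of -6.2 kcal/mol, their median, these steps make up the more downhill half, with saddle points at a median of 45%; the other half at 47%: in this class the bonds have come less far at the saddle points of the more downhill steps; this step is of the more downhill half. Its class beside two others computed alike, in the order of their median reaction energies; each gives that median and the median of how far the bonds have come at the saddle points: a loss of carbon dioxide from a dioxazolone to an isocyanate (the Lossen type), 65 steps: -46.0 kcal/mol, 45%; a propargyl Claisen-type [3,3]-sigmatropic rearrangement to an allene, 120 steps: -24.9 kcal/mol, 38%; this step's class, 284 steps: -6.2 kcal/mol, 46%. Eight of ten or more of the steps of this step's class keep within 4 points of its median; allow for as much on a next step of the class; less far the more downhill that next step is.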